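`CC(=O)OC[c:6]1[n:1][n:2][n:3](-c2ccccc2)[n:4]1`

Which bonds have to be made and broken among C6, N1, N2, N3 and N4? Read them off the drawing: `CC(=O)OC[c:6]1[n:1][n:2][n:3](-c2ccccc2)[n:4]1>>CC(=O)OC[C:6]#[N+:4][N-:3]c1ccccc1.[N:1]#[N:2]`. As drawn, from left to right, this step is a loss of dinitrogen from a 2-substituted tetrazole to a nitrile imine.

Two bonds break, C6-N1 and N3-N2, and no pair of atoms that starts apart ends up bonded. What is the reactant? It is a five-membered ring of one carbon and four nitrogens, running C6, N1, N2, N3, N4 and back to C6. What sits on those atoms? C6 carries a methylene group, and an oxygen joins that methylene to an acetyl group, giving an acetate ester in the side chain. N3 carries a phenyl ring. N1, N2 and N4 carry no substituent. Where do the two breaks fall? You find one on either side of the neighbouring pair N1 and N2, and that pair makes up one product, dinitrogen, drawn with a triple bond between its atoms. What is the other product? It is an open chain running C6, N4, N3, with the side chain on C6 at one end and the phenyl ring on N3 at the other. In that chain C6-N4 is drawn as a triple bond. You also have to write formal charges there: plus on N4 and minus on N3.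

The geometries are those optimised in the gas phase, and a solvent model enters by single-point energies on them; the level is B3LYP-D3(BJ)/def2-SVP throughout, and the kind of energy is electronic; a barrier is counted from the reactant at its lowest located minimum. In the gas phase this step's barrier is 38.1 kcal/mol; in a conductor-like polarizable continuum model of acetonitrile it is 40.2 kcal/mol, and the shift is +2.1 kcal/mol. In the class as counted, 274 steps, the barrier shifts by a median of +3.0 kcal/mol, in eight of ten steps by +1.0 kcal/mol to +3.6 kcal/mol; this step, itself counted, lies within that span. For a further step that belongs to this class, the barrier in the conductor-like model of acetonitrile is estimated as the one in the gas phase plus 3.0 kcal/mol; the margin on that is 2.0 kcal/mol, the farthest that the span runs from its median; the margin is as wide as the shift scatters in the class and says nothing of a model's accuracy; at 2.0 kcal/mol the margin is over half of the median's 3.0 kcal/mol: the rule says which way the barrier shifts rather than how far. With this step's own numbers the rule reads 38.1 kcal/mol plus 3.0 kcal/mol, or 41.1 kcal/mol; computed in the conductor-like model of acetonitrile, the barrier is 40.2 kcal/mol, and that leaves 0.9 kcal/mol, inside the margin; the barrier in the gas phase, left as it is, lies 2.1 kcal/mol from the value computed in the conductor-like model of acetonitrile.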